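I start from the bonds that have to be made and broken, and I read them off the drawn step: `CC(C)(C)[C@H]1[C@H]([N+](=O)[O-])[C@@H:1]2[CH:9]=[N:5][C@H:3]1[N:7]=[N:4]2>>CC(C)(C)[C@H]1[C@H]([N+](=O)[O-])[CH:1]=[CH:9][N:5]=[CH:3]1.[N:4]#[N:7]`. C1-N4 breaks. N7-C3 breaks. Between atoms that stand apart on the left, nothing new has to be made.

Now I look at the left side more closely. C1 and C3 are the two bridgeheads. Three bridges of two atoms each join them. One bridge is N4 and N7. Another is C9 and N5. The third is the carbon bearing the nitro group and the carbon bearing the tert-butyl group. Any two bridges and the bridgeheads make a ring of six atoms.

N4 sits on C1, N7 sits on C3, and a double bond joins the two nitrogens. With C1-N4 and N7-C3 broken, that pair leaves as its own molecule. N4-N7 rises to a triple bond. I follow the atoms that stay. C1, C9, N5, C3 and the two substituted carbons make one ring of six atoms. C1-C9 rises to a double bond. C3-N5 rises to a double bond. N5-C9 drops to a single bond. The nitro group and the tert-butyl group stay on their carbons.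

The step drawn here, read from left to right, is a retro-Diels-Alder loss of dinitrogen from the bicyclic adduct of an azine and an alkene.

That settles the bookkeeping of the atoms. The energies are still open. How high is the saddle point between the two sides? How much does that number differ from one level to another? Where do the products lie against the bicycle?

The saddle point and the minima on both sides were optimised at B3LYP-D3(BJ)/def2-SVP. Every other level here is a single point on those structures. The level here is B3LYP-D3(BJ)/def2-SVP in the gas phase and the kind of energy electronic energy, save where another is named; a barrier is measured from the reactant at its lowest located minimum.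

I take the other levels one at a time and ask for the shift alone. Going from B3LYP-D3(BJ)/def2-SVP to PBE0-D3(BJ)/def2-SVP//B3LYP-D3(BJ)/def2-SVP, in electronic energy in the gas phase, raises the barrier, counted from the reactant at its lowest located minimum, by 3.6 kcal/mol. On to the next one. Going from B3LYP-D3(BJ)/def2-SVP to ωB97X-D/def2-SVP//B3LYP-D3(BJ)/def2-SVP, in electronic energy in the gas phase, raises the barrier, counted from the reactant at its lowest located minimum, by 4.8 kcal/mol. The third level brings another basis set as well. Going from B3LYP-D3(BJ)/def2-SVP to M06-2X/6-311+G(d,p)//B3LYP-D3(BJ)/def2-SVP, in electronic energy in the gas phase, raises the barrier, counted from the reactant at its lowest located minimum, by 1.9 kcal/mol.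

Now the barriers themselves, in the same order. I begin with the level of the structures. For breaking C1-N4 and N7-C3, the calculation has a 7.4 kcal/mol barrier in electronic energy above the reactant at its lowest located minimum at B3LYP-D3(BJ)/def2-SVP in the gas phase. The first single point carries an 11.0 kcal/mol barrier in electronic energy above the reactant at its lowest located minimum at PBE0-D3(BJ)/def2-SVP//B3LYP-D3(BJ)/def2-SVP in the gas phase. Next stands a 12.2 kcal/mol barrier in electronic energy above the reactant at its lowest located minimum at ωB97X-D/def2-SVP//B3LYP-D3(BJ)/def2-SVP in the gas phase. The third single point carries a 9.3 kcal/mol barrier in electronic energy above the reactant at its lowest located minimum at M06-2X/6-311+G(d,p)//B3LYP-D3(BJ)/def2-SVP in the gas phase.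

One question remains: the other end of the step, with the ring and the dinitrogen apart. I begin again with the level of the structures, which has a reaction energy of -31.0 kcal/mol in electronic energy between the separate, relaxed molecules of the two sides at B3LYP-D3(BJ)/def2-SVP in the gas phase. Then comes a reaction energy of -22.8 kcal/mol in electronic energy between the separate, relaxed molecules of the two sides at PBE0-D3(BJ)/def2-SVP//B3LYP-D3(BJ)/def2-SVP in the gas phase. Next stands a reaction energy of -29.2 kcal/mol in electronic energy between the separate, relaxed molecules of the two sides at ωB97X-D/def2-SVP//B3LYP-D3(BJ)/def2-SVP in the gas phase. The third single point carries a reaction energy of -34.5 kcal/mol in electronic energy between the separate, relaxed molecules of the two sides at M06-2X/6-311+G(d,p)//B3LYP-D3(BJ)/def2-SVP in the gas phase.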